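`CC(=O)/[C:9](=[C:8](\C)[CH-:7][N+:3]#[C:4]C)[CH3:2]`

H2-C2 has to break and H2-C4 has to form in the step `CC(=O)/[C:9](=[C:8](\C)[CH-:7][N+:3]#[C:4]C)[CH3:2]>>CC(=O)[C:9](/[C:8](C)=[CH:7]\[N:3]=[CH:4]\C)=[CH2:2]`. As drawn, from left to right, this step is a [1,6] shift of hydrogen from a methyl group, cis to the dipole on the far carbon of the vinyl group, to the nitrile carbon of a C-vinyl nitrile ylide, giving a 2-azatriene. In the reactant, C2 is the carbon of a methyl group on C9, and C9 also carries an acetyl group and is double-bonded to C8. C8 bears a methyl group and is joined to C7, which holds the formal negative charge. N3 holds the formal positive charge, stands between C7 and C4, and is triple-bonded to C4, which carries a methyl group of its own. The chain C2, C9, C8, C7, N3, C4 holds six atoms, and H2 leaves one end of it and arrives at the other. In the product, C2 is a methylene end on C9, C4 carries the former H2 and is double-bonded to N3, and no atom bears a formal charge. As drawn, C2-C9 rises to a double bond, C8-C7 rises to a double bond, and C9-C8 drops to a single bond. The acetyl group on C9 and the methyl groups on C8 and C4 keep their bonds as drawn on both sides of the reaction.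

Following these atoms along the path calls for two conventions. Throughout, the bond orders are of Wiberg's kind, in the IAO basis and the charges are IAO charges. For the numbers that come now, unless the sentence names something else, read every energy as electronic energy at B3LYP-D3(BJ)/def2-SVP in the gas phase and every barrier as measured from the minimum at the reactant end of the path. The atoms to look at are H2, C2 and C4: 3% of the way along the stretch of the path in which the bonds change, the electronic energy at B3LYP-D3(BJ)/def2-SVP in the gas phase lies 4.7 kcal/mol above the minimum at the reactant end of the path; H2-C4 measures 2.04 Å (bond order 0.06), H2-C2 measures 1.12 Å (0.89).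

Where does the transition state lie? The transition state comes at 50% of the stretch of the path in which the bonds change. How high is the barrier to this transfer of H2? The climb comes out as a barrier that comes to 9.6 kcal/mol in electronic energy above the minimum at the reactant end of the path at B3LYP-D3(BJ)/def2-SVP in the gas phase. Beside it stands a barrier that comes to 12.1 kcal/mol in electronic energy above the minimum at the reactant end of the path at ωB97M-V/def2-TZVP//B3LYP-D3(BJ)/def2-SVP in the gas phase. How far have the bond changes come at this transition state? Judged by how far the bond changes have come at the transition state, 40% on average (under 40% early, over 60% late), the transition state is central; the per cent of the stretch says where it lies on the way, which is another measure. The path runs in one stage.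

The bonds to look at next are H2-C4 and H2-C2: 77% of the way along the stretch of the path in which the bonds change, the electronic energy at B3LYP-D3(BJ)/def2-SVP in the gas phase lies 1.2 kcal/mol below the minimum at the reactant end of the path; H2-C4 measures 1.12 Å (bond order 0.81), H2-C2 measures 1.78 Å (0.10). At 77% of that stretch the path is not yet at its end: the energy there lies 15.5 kcal/mol above the minimum at the product end of the path. The calculation gives a reaction energy of -16.7 kcal/mol in electronic energy between the minima at the two ends of the path at B3LYP-D3(BJ)/def2-SVP in the gas phase. B3LYP-D3(BJ)/def2-SVP puts this step's reaction energy too high: on the same geometries ωB97M-V/def2-TZVP gives -24.8 kcal/mol.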